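Student: Which bonds change in `[CH2:2]=[CH:4]COc1[c:9]c(/C=C(\C(c2c(c(c(F)c(F)c2F)F)F)=O)Sc2ccc(cc2)Br)ccc1[N+](=O)[O-]>>c1(c(F)c(F)c(c(c1F)F)F)C(/C(Sc1ccc(Br)cc1)=C\c1[c:9]2c(c([N+]([O-])=O)cc1)OC[C@H:4]2[CH2:2])=O`, and how large is the barrier?

Tutor: Take the bonds in turn. C4-C9 forms, and C2-C4 turns into a single bond. The reaction is a five-membered ring closure by an aryl radical on an allyl group.

Now look at what surrounds the reacting atoms. C9 is the ring carbon drawn as the radical centre. One of its neighbours bears the oxygen of the allyl group, and the nitro group sits on the next ring carbon beyond that one. The other neighbour of C9 bears the alkene chain, which carries the sulfur with its bromophenyl ring and the ketone with its pentafluorophenyl ring. C4 is the inner carbon of the allyl double bond, joined to the methylene group next to oxygen, and C2 is the terminal carbon. In the product, C4 is bonded to C9, and C2 is a radical carbon, a methylene end.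

That leaves two questions about geometry. How far apart are C4 and C9 at the saddle point? And how does C2-C4 look there beside the same bond in the reactant?

The calculation returns a C2-C4 length of 1.32 Å at the reactant end. Next comes C4-C9 measuring 2.43 Å in the transition structure, with a C2-C4 distance of 1.34 Å in the transition state. The closed molecule then shows a C4-C9 length of 1.52 Å at the product end of the path and C2-C4 measuring 1.48 Å at the path's product end.

How high is the climb, and where does the step finish? One convention comes in here: counting starts at the reactant-side minimum, in gas-phase electronic energy. Both geometries and energies stem from a neural network potential, OrbMol v2. The step needs a barrier of 2.5 kcal/mol. Its balance is a reaction energy of -36.8 kcal/mol between the path's two minima. The barrier comes from a single starting conformer. The potential aims to copy ωB97M-V/def2-TZVPD.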